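Which groups sit at the reacting atoms? In `CC(C)(C)[NH2+:4][BH3-:6].C[CH:9]=[O:7]>>CC(C)(C)[NH:4][BH2:6].C[CH2:9][OH:7]`, N4 carries a tert-butyl group and two hydrogens, H4 among them, and is bonded to B6, which carries three hydrogens, H6 among them. C9 of the second molecule carries a methyl group and one hydrogen and is double-bonded to O7. As drawn, from left to right, this step is a transfer of two hydrogens from an amine borane to a carbonyl group.

What stands on each side? On the left are tert-butylamine borane, drawn with a formal plus charge on N4 and a formal minus charge on B6, and acetaldehyde. On the right are ethanol and an uncharged boron-nitrogen molecule in which N4 bears one hydrogen and B6 bears two.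

Which bonds change? H4 passes from N4 to O7: H4-N4 breaks and H4-O7 forms. H6 passes from B6 to C9: B6-H6 breaks and H6-C9 forms. C9-O7 drops to a single bond.

The energies are electronic, in the gas phase; only the level of the energy changes: the geometries are those of B3LYP-D3(BJ)/def2-SVP; reaction energies are differences between the separate, relaxed molecules of the two sides. At M06-2X/def2-TZVP this step's reaction energy is -22.4 kcal/mol; at ωB97M-V/def2-TZVP it is -20.1 kcal/mol: the reaction energy shifts by +2.3 kcal/mol. For this class (296 counted steps), the same change of level shifts the reaction energy by +2.3 kcal/mol in the median, by +2.0 kcal/mol to +2.7 kcal/mol in eight of ten; this step is among those counted and lies inside that span. As to a further step of the class, the reaction energy at ωB97M-V/def2-TZVP is estimated as the one at M06-2X/def2-TZVP plus 2.3 kcal/mol, give or take 0.4 kcal/mol, as far as that span reaches from the median; that margin is on the change of level alone. Worked on this step, -22.4 kcal/mol plus 2.3 kcal/mol makes -20.1 kcal/mol: the value at ωB97M-V/def2-TZVP, to the tenth.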